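Here is today's case, and keep your eyes on the labels: `c1(ccc(cc1)OC)CSc1cc[c:3]([Cl:6])c2nonc21.Fc1cc[c:7](cc1)[O-:9]>>c1c(cc[c:7](c1)[O:9][c:3]1c2nonc2c(SCc2ccc(cc2)OC)cc1)F.[Cl-:6]`. The forecaster's first thought on seeing these structures was that the fused oxadiazole ring should be a powerful electron sink. The step is an attack of an anion on a halogen-bearing aromatic carbon. Read the drawn structures and you can name the changes: C3-O9 forms and C3-Cl6 breaks.

What would that sink do for C3? The forecaster reasoned that negative charge from the attack could spread into the ring nitrogens. It concluded that C3 should be quite electrophilic. The sulfur substituent was expected to temper this only slightly. And the nucleophile? The forecaster judged that the fluorine would weaken it slightly. It reasoned that a bare oxygen anion in the gas phase would remain very reactive.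

So how high should the climb be? The forecaster reasoned that the attack would have to pay for losing a favourable arrangement of the partners and for disturbing the ring. It expected delocalisation into the heterocycle to offset much of that cost. From this balance it guessed a barrier.

What about the two bonds at the transition state? The forecaster expected the forming C3-O9 bond to be clearly longer than a normal aryl ether bond. It expected C3-Cl6 to be moderately stretched, because the ring carbon should have partly pyramidalised and the chlorine should only be beginning to depart.

Now you can open the calculation. Behind energies and coordinates stands OrbMol v2, which is a neural network potential. For everything below, barriers start from the complex of both partners, as gas-phase electronic energy.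

How high is the climb, then? The calculation arrives at a barrier of 10.5 kcal/mol. The blind guess of 11.0 kcal/mol for the barrier came out 0.5 kcal/mol too high. And how does the whole step balance? Its energy change comes out as a reaction energy of -15.0 kcal/mol from the first minimum to the last, with the products still together as one complex. The start is one located arrangement of the partners, in one conformer, which need not be the lowest.

Next, the bonds, and one convention you need for them: GFN2-xTB gave both the charges and the Wiberg bond orders. Take the new bond in the product, where you find C3-O9 at 1.37 Å at the product end. What does the saddle point show for it? You read a bond order of 0.46 for C3-O9 in the transition structure and C3-O9 at 1.82 Å at the transition state. The forecast of 1.82 Å for C3-O9 came out right to the printed digit. Inside the phenoxide, the same picture has a bond order of 1.21 for C7-O9.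

That leaves C3-Cl6, the bond that breaks. The reactant has C3-Cl6 at 1.72 Å at the reactant end of the path. The saddle point has a bond order of 0.94 for C3-Cl6 at the transition state and C3-Cl6 at 1.76 Å at the saddle point. The forecast of 1.97 Å for C3-Cl6 was 0.21 Å too long. The potential stands in for ωB97M-V in def2-TZVPD. A correction fitted to DFT on similar steps lowered the energy of the saddle point by three tenths of a kcal/mol.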